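`COC[C:1]1=[CH:6][C:7](=O)[C@H:4]1[Si](C)(C)C>>COC/[C:1]([CH:6]=[C:7]=O)=[CH:4]/[Si](C)(C)C`

`C[Si](C)(C)[C@@H:4]1[C:7](=O)[CH:6]=[C:1]1c1ncco1>>C[Si](C)(C)/[CH:4]=[C:1](/c1ncco1)[CH:6]=[C:7]=O`

Taken from left to right as drawn, the one reaction is an electrocyclic ring opening of a cyclobutenone to a vinylketene and so is the other.

The methoxymethyl member and the oxazol-2-yl member share one four-membered carbon ring on the left-hand side, made up of C1, C6, C7 and C4. In this ring C1 and C6 are joined by a double bond, C7 carries a carbonyl oxygen and C4 carries a trimethylsilyl group. On the right-hand side of each reaction the ring is gone, and a ketene stands in its place, with a chain that runs from C7 through C6 to C1 and from C1 on to C4. C7-C4 breaks. C1-C4 rises to a double bond, C7-C6 rises to a double bond, and C6-C1 drops to a single bond. The one group changed between the members stands on C1. In the methoxymethyl member it is a methoxymethyl group, joined through its methylene carbon. In the oxazol-2-yl member it is a five-membered ring holding oxygen and nitrogen, joined through the ring carbon between those two atoms. On both sides the group sits directly on C1, an atom whose bonds change, next to C4 and C6, and two bonds from C7.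

Only the level changes; the reaction energies stay electronic and in the gas phase; lower means further towards the negative; at 1.0 kcal/mol or less apart, two reaction energies are too close to call; structures are not part of the comparison: reactants and products are those optimised at B3LYP-D3(BJ)/def2-SVP for both levels; for both members the reaction energy is taken between the reactant and the product, each at its lowest located minimum, right-hand side less left-hand side.

The methoxymethyl member has a reaction energy of -3.9 kcal/mol at B3LYP-D3(BJ)/def2-SVP, the oxazol-2-yl member one of -0.5 kcal/mol; the difference comes to 3.4 kcal/mol, and the lower value belongs to the methoxymethyl member.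

At B3LYP-D3(BJ)/def2-TZVP, -7.1 kcal/mol is computed as the reaction energy of the methoxymethyl member, -2.9 kcal/mol as that of the oxazol-2-yl member; the difference comes to 4.2 kcal/mol, and the lower value belongs to the methoxymethyl member.

The oxazol-2-yl member's reaction energy less the methoxymethyl member's equals the energy of an exchange on paper, in which the oxazol-2-yl member's reaction runs forwards and the methoxymethyl member's backwards.

The step from B3LYP-D3(BJ)/def2-SVP to B3LYP-D3(BJ)/def2-TZVP changes the reaction energy of the methoxymethyl member by -3.2 kcal/mol and that of the oxazol-2-yl member by -2.4 kcal/mol; the difference reads +3.4 kcal/mol at B3LYP-D3(BJ)/def2-SVP and +4.2 kcal/mol at B3LYP-D3(BJ)/def2-TZVP and so changes by 0.8 kcal/mol.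

Within the class (350 counted pairs from 307 reactions), one reaction energy shifts by 1.9 kcal/mol and a pair's difference by 0.7 kcal/mol (median sizes); in eight pairs out of ten the difference changes by 1.4 kcal/mol at most; ranking is possible at B3LYP-D3(BJ)/def2-SVP for 259 pairs: at B3LYP-D3(BJ)/def2-TZVP the ranking comes out the same in 220, opposite in none, too close to call in 39; this pair is part of that count.

Given a further pair from this class, take the difference as it stands at B3LYP-D3(BJ)/def2-SVP and use that value at B3LYP-D3(BJ)/def2-TZVP: eight pairs out of ten stay within 1.4 kcal/mol; of the 259 ranked pairs the ranking survives in 220; the 0.7 kcal/mol of a difference compares with 1.9 kcal/mol for a reaction energy on its own: at least double; what is measured is the change of level, not the error of either level.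

This pair: a change of 0.8 kcal/mol in the difference, within the 1.4 kcal/mol that covers eight pairs in ten; and the methoxymethyl member keeps the lower reaction energy from B3LYP-D3(BJ)/def2-SVP to B3LYP-D3(BJ)/def2-TZVP.

How often such an estimate holds was counted on some computed cases of the class; for further cases it may hold less often.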